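Start with the drawing, and read it with me. Here is the 3-chlorophenyl member, `COC(=O)[C:5]1=[C:6](c2cccc(Cl)c2)[N:4](C)[C:7](=[O:8])[C:3]1=[O:1]`: a five-membered ring with two carbonyl groups side by side. The methyl group sits on N4, the ester group on C5 and the 3-chlorophenyl group on C6.

Which bonds go? Here is the reaction as drawn: `COC(=O)[C:5]1=[C:6](c2cccc(Cl)c2)[N:4](C)[C:7](=[O:8])[C:3]1=[O:1]>>COC(=O)[C:5](/[C:6](c1cccc(Cl)c1)=[N:4]/C)=[C:3]=[O:1].[C-:7]#[O+:8]`. N4-C7 breaks, C7-C3 breaks, and C7 leaves with O8 as carbon monoxide, with C7-O8 rising to a triple bond. In what remains, C5-C6 drops to a single bond, while N4-C6 and C3-C5 each rise to a double bond.

Now the one change. The other member, `COC(=O)[C:5]1=[C:6](C(F)(F)F)[N:4](C)[C:7](=[O:8])[C:3]1=O`, has a trifluoromethyl group on C6 in place of the 3-chlorophenyl group. Where does that put the change? C6 keeps all its neighbours as drawn, and it is bonded to N4, the atom that parts from C7.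

What would you expect from the structures alone? The forecaster reasoned that the transition state asks N4 to pull its lone pair away from C7 and send it toward C6. It reasoned that the trifluoromethyl group would already draw that pair toward C6 in the reactant. That member should then need less reorganization. The forecaster expected the 3-chlorophenyl group to lower the reactant through conjugation with the ester. It expected the aryl ring to have to reorient as well. The forecaster concluded that the trifluoromethyl member would have the lower barrier, and that a definite gap would separate the two.

Read every energy as electronic energy at ωB97M-V/def2-TZVP on geometries from B3LYP-D3(BJ)/def2-SVP in the gas phase unless the sentence names something else, and every barrier as measured from the reactant at its lowest located minimum. On the direction of the effect, the blind forecast that the trifluoromethyl member would have the lower barrier holds: the barrier in electronic energy above the reactant at its lowest located minimum at ωB97M-V/def2-TZVP//B3LYP-D3(BJ)/def2-SVP in the gas phase for the 3-chlorophenyl member, 42.4 kcal/mol, is higher than that for the trifluoromethyl member, 41.1 kcal/mol. The blind forecast of 2.0 kcal/mol for the gap by which the trifluoromethyl member would lie below the other, both barriers taken in electronic energy above the reactant at its lowest located minimum at ωB97M-V/def2-TZVP//B3LYP-D3(BJ)/def2-SVP in the gas phase, came out 0.7 kcal/mol too large, which counts as a hit. Between the two members, the barrier in electronic energy above the reactant at its lowest located minimum at ωB97M-V/def2-TZVP//B3LYP-D3(BJ)/def2-SVP in the gas phase of the 3-chlorophenyl member lies 1.3 kcal/mol above that of the trifluoromethyl member.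

Now go to the transition states and ask how far each bond has come. The bond orders are of Wiberg's kind, in the IAO basis, at B3LYP-D3(BJ)/def2-SVP. Begin at N4, the atom bonded to C6: the two members are about the same in the mean share of their change in bond order that the two breaking bonds have made and the share of its change in bond order that N4-C7 has made, all at the transition state. And C7-C3, the other breaking bond? The share of its change in bond order that C7-C3 has made at the transition state of the 3-chlorophenyl member, 73%, is larger than that at the transition state of the trifluoromethyl member, 65%. How evenly do the two breaking bonds change? The synchronicity at the transition state of the 3-chlorophenyl member, 1.00, is larger than that at the transition state of the trifluoromethyl member, 0.93. Where on the path do these saddle points stand? The transition state is late in both members.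

Where does the step end? The reaction energy in electronic energy between the separate, relaxed molecules of the two sides at ωB97M-V/def2-TZVP//B3LYP-D3(BJ)/def2-SVP in the gas phase for the 3-chlorophenyl member, 28.6 kcal/mol, is higher than that for the trifluoromethyl member, 24.4 kcal/mol. Finally, go back to the two barriers: the barrier in electronic energy above the reactant at its lowest located minimum at B3LYP-D3(BJ)/def2-SVP in the gas phase for the 3-chlorophenyl member, 45.4 kcal/mol, is higher than that for the trifluoromethyl member, 43.3 kcal/mol.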